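`Fc1ccccc1[C:8]#[N+:4][S-:6].CS[CH:7]=[CH2:9]>>CS[C@@H:7]1[C:8](c2ccccc2F)=[N:4][S:6][CH2:9]1`

`CCC[C:8]#[N+:4][S-:6].CS[CH:7]=[CH2:9]>>CCC[C:8]1=[N:4][S:6][CH2:9][C@@H:7]1SC`

The pair shown is made of two reactions of a single class: each time, from left to right as drawn, a 1,3-dipolar cycloaddition of a nitrile sulfide to an alkene.

The 2-fluorophenyl member and the propyl member have one partner in common on the left-hand side: methyl vinyl sulfide, with its sulfur on C7 and C9 as the bare methylene end. The other partner on the left-hand side is the chain C8, N4, S6, with a triple bond between C8 and N4, a positive formal charge on N4 and a negative one on S6. The right-hand side of each reaction is a single molecule built on a five-membered ring that holds one nitrogen and one sulfur. Two bonds form: C8-C7 and S6-C9 are new, and they close the ring through C7, C8, N4, S6 and C9. C7-C9 drops to a single bond. C8-N4 is a triple bond on the left-hand side and a double bond on the right-hand side. The formal charges on N4 and S6 are gone. The one group that changes sits on C8: a 2-fluorophenyl ring in the 2-fluorophenyl member, a propyl chain in the propyl member. On the left-hand side it is joined directly to C8, the carbon of the triple bond. On the right-hand side it is joined to that same atom, by then a ring carbon bonded to C7 and double-bonded to N4. In the 2-fluorophenyl member, the fluorine stands further off, on the ring carbon next to the one joined to C8.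

Reactants and products keep the structures optimised at B3LYP-D3(BJ)/def2-SVP, at whichever level their energy is computed; either member's reaction energy is a difference between the separate, relaxed molecules of the two sides: right-hand side less left-hand side; lower means further towards the negative; at 1.0 kcal/mol or less apart, two reaction energies are too close to call; the four reaction energies are electronic energies, computed for the gas phase.

The 2-fluorophenyl member's reaction energy at B3LYP/def2-SVP amounts to -33.5 kcal/mol, the propyl member's to -33.6 kcal/mol: a difference of 0.1 kcal/mol, too close to call.

At B3LYP-D3(BJ)/def2-SVP the reaction energy of the 2-fluorophenyl member is -44.6 kcal/mol and that of the propyl member -43.2 kcal/mol; the two differ by 1.4 kcal/mol, with the 2-fluorophenyl member the lower.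

The difference, the propyl member's reaction energy less the 2-fluorophenyl member's, is what a formal exchange would cost or give: the propyl member's reaction forwards together with the 2-fluorophenyl member's backwards.

From B3LYP/def2-SVP to B3LYP-D3(BJ)/def2-SVP, -11.1 kcal/mol is the shift of the 2-fluorophenyl member's reaction energy and -9.6 kcal/mol that of the propyl member's; with its sign, the difference is -0.1 kcal/mol before and +1.4 kcal/mol after the change, 1.5 kcal/mol apart.

For this class the count runs over 1,131 pairs, which draw on 621 reactions: the median sizes are 10.1 kcal/mol for the shift of a reaction energy and 0.9 kcal/mol for the change of a difference; in eight pairs out of ten the change stays at 1.9 kcal/mol or less; a lower member can be named at B3LYP/def2-SVP in 879 pairs: at B3LYP-D3(BJ)/def2-SVP the same member is lower in 792, the other in 6, and the call is too close in 81; this pair is one of the pairs counted for the class.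

Given a further pair from this class, no correction is applied: the difference at B3LYP/def2-SVP is taken over at B3LYP-D3(BJ)/def2-SVP, and eight times out of ten that misses by 1.9 kcal/mol or less; in 792 of the 879 ranked pairs the lower member stays the same; a difference changes by 0.9 kcal/mol in the median, a reaction energy on its own shifts by 10.1 kcal/mol: at least twice as much; the accuracy of either level is not what these counts test.

Held against that rule, this pair's difference changes by 1.5 kcal/mol, within the rule's 1.9 kcal/mol; and a ranking is possible at B3LYP-D3(BJ)/def2-SVP (the 2-fluorophenyl member lower) but not at B3LYP/def2-SVP.

How often such an estimate holds was counted on some computed cases of the class; for further cases it may hold less often.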